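`Cc1ccc([C:8]([C:6](C)=[C:7](C)[CH3:9])=[O:1])cc1`

The carbonyl carbon C8 carries the oxygen O1 and a benzene ring with a methyl group on its far side. Next to it stands C6, which bears a methyl group and a double bond to C7. C7 bears a methyl group of its own and also the methyl carbon C9, and one of the hydrogens on C9 is H9. The step as drawn is `Cc1ccc([C:8]([C:6](C)=[C:7](C)[CH3:9])=[O:1])cc1>>Cc1ccc(/[C:8](=[C:6](\C)[C:7](C)=[CH2:9])[OH:1])cc1`.

The step drawn here, read from left to right, is a [1,5] sigmatropic shift of hydrogen from a methyl group, cis to the carbonyl group, to the oxygen of an enone or enal, giving a dienol.

In the drawing, H9-O1 forms and H9-C9 breaks. C9-C7 rises to a double bond, C7-C6 drops to a single bond, C6-C8 rises to a double bond, and C8-O1 drops to a single bond.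

How high is the barrier to this shift of H9, and how far does its number differ from level to level? The saddle point and the minima on both sides were optimised at B3LYP-D3(BJ)/def2-SVP in the gas phase, and every other level here is a single point on those structures. Unless something else is named, barriers are counted from the reactant at its lowest located minimum and given in electronic energy, in the gas phase, at B3LYP-D3(BJ)/def2-SVP. The calculation gives a barrier of 28.4 kcal/mol above the reactant at its lowest located minimum, in electronic energy at B3LYP-D3(BJ)/def2-SVP in the gas phase. Beside it stands an 11.7 kcal/mol reaction energy between the reactant and the product, each at its lowest located minimum, in electronic energy at B3LYP-D3(BJ)/def2-SVP in the gas phase.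

What becomes of these numbers once the dispersion term is taken away and the basis set stays? The step now has a barrier of 28.6 kcal/mol above the reactant at its lowest located minimum, in electronic energy at B3LYP/def2-SVP//B3LYP-D3(BJ)/def2-SVP in the gas phase. Its companion is a 12.0 kcal/mol reaction energy between the reactant and the product, each at its lowest located minimum, in electronic energy at B3LYP/def2-SVP//B3LYP-D3(BJ)/def2-SVP in the gas phase. At B3LYP-D3(BJ)/def2-SVP, in electronic energy, the D3(BJ) dispersion term moves the barrier, counted from the reactant at its lowest located minimum, by 0.2 kcal/mol: the two values count as about the same.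

And with that same hybrid, still free of the dispersion term, on another basis set? Here the step shows a barrier of 32.3 kcal/mol above the reactant at its lowest located minimum, in electronic energy at B3LYP/6-31G(d)//B3LYP-D3(BJ)/def2-SVP in the gas phase. The product side comes with a 16.0 kcal/mol reaction energy between the reactant and the product, each at its lowest located minimum, in electronic energy at B3LYP/6-31G(d)//B3LYP-D3(BJ)/def2-SVP in the gas phase. Going from B3LYP-D3(BJ)/def2-SVP to B3LYP/6-31G(d)//B3LYP-D3(BJ)/def2-SVP, in electronic energy in the gas phase, raises the barrier, counted from the reactant at its lowest located minimum, by 3.9 kcal/mol.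

What if the dispersion term returns and the basis set changes to a triple-zeta one? The step then has a barrier of 30.5 kcal/mol above the reactant at its lowest located minimum, in electronic energy at B3LYP-D3(BJ)/def2-TZVP//B3LYP-D3(BJ)/def2-SVP in the gas phase. Next to it the calculation places an 11.7 kcal/mol reaction energy between the reactant and the product, each at its lowest located minimum, in electronic energy at B3LYP-D3(BJ)/def2-TZVP//B3LYP-D3(BJ)/def2-SVP in the gas phase. Going from B3LYP-D3(BJ)/def2-SVP to B3LYP-D3(BJ)/def2-TZVP//B3LYP-D3(BJ)/def2-SVP, in electronic energy in the gas phase, raises the barrier, counted from the reactant at its lowest located minimum, by 2.1 kcal/mol.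

One name remains, a different functional with its own basis set: what does it give for the shift of H9? The step carries a barrier of 32.6 kcal/mol above the reactant at its lowest located minimum, in electronic energy at M06-2X/6-311+G(d,p)//B3LYP-D3(BJ)/def2-SVP in the gas phase. The product side stands at a 10.2 kcal/mol reaction energy between the reactant and the product, each at its lowest located minimum, in electronic energy at M06-2X/6-311+G(d,p)//B3LYP-D3(BJ)/def2-SVP in the gas phase. Going from B3LYP-D3(BJ)/def2-SVP to M06-2X/6-311+G(d,p)//B3LYP-D3(BJ)/def2-SVP, in electronic energy in the gas phase, raises the barrier, counted from the reactant at its lowest located minimum, by 4.2 kcal/mol.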